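Which bonds have to be made and broken in `N#CC[C:3]1=[CH:4][CH2:5][S:1][CH:7]=[CH:8]1>>N#CC/[C:3]([CH:4]=[CH2:5])=[CH:8]/[CH:7]=[S:1]`? The step drawn here, read from left to right, is a six-electron ring opening of a 2H-thiopyran, in which the bond from sulfur to the saturated ring carbon breaks, to an open-chain thiocarbonyl compound with a cis middle double bond. S1-C5 is the one bond to break, and every pair of atoms bonded in the product is already bonded in the ring. That ring holds six atoms, S1, C5, C4, C3, C8 and C7 in turn, with double bonds at C4-C3 and C8-C7. C5 is a methylene between sulfur and C4, and C3 bears the cyanomethyl group; C4, C7 and C8 carry one hydrogen each. In the open chain, S1-C7 rises to a double bond, a thiocarbonyl end with one hydrogen on C7. C5-C4 rises to a double bond, with C5 now a terminal methylene, and C3-C8 rises to a double bond in the middle of the chain. C4-C3 and C8-C7 each drop to a single bond. Both barriers are electronic energies in the gas phase, counted from the reactant at its lowest located minimum, on geometries from B3LYP-D3(BJ)/def2-SVP. From B3LYP/def2-SVP to B3LYP-D3(BJ)/def2-SVP this step's barrier goes from 25.8 kcal/mol to 25.7 kcal/mol: by -0.1 kcal/mol. Over 290 steps of the class, computed alike, that change has a median of +0.1 kcal/mol; its middle eight tenths run from -0.1 kcal/mol to +0.5 kcal/mol: this step lies at the lower edge of that span. Little comes from the class's median move, +0.1 kcal/mol, so look to the allowance; take the barrier at B3LYP/def2-SVP of a next step computed alike and add the median of its class; the barrier at B3LYP-D3(BJ)/def2-SVP should lie within 0.4 kcal/mol of that: among the steps counted the allowance covered eight of ten or more. Before anything is added, this step's two barriers stand 0.1 kcal/mol apart; after the median is added the sum, 25.9 kcal/mol, stands 0.2 kcal/mol away, within the allowance; for this one step adding the median widens the miss. The 290 steps counted include this step. With the geometries unchanged, a better level, ωB97M-V/def2-TZVP, gives this step a barrier of 33.4 kcal/mol.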